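What could the forecaster see, and what could it not? It had the structures, the bonds that change, the level and the medium, and it had no number of the calculation. The reader starts from the same place. The step as drawn is `Cl[C:8]1=[CH:3][CH:2]=[CH:7]C1.FC(F)C[CH:5]=[O:6]>>FC(F)C[C@H:5]1[C@:8]2(Cl)C[C@@H:7]([CH:2]=[CH:3]2)[O:6]1`. As drawn, from left to right, this step is a hetero-Diels-Alder reaction of a diene with a heterodienophile. Partner A is `Cl[C:8]1=[CH:3][CH:2]=[CH:7]C1`, which bears C2, C3, C7 and C8, and partner B is `[O:6]=[CH:5]CC(F)F`, which bears C5 and O6.

What does the drawing settle? The ring of partner A has five atoms, with a double bond between C8 and C3, another between C2 and C7, and a methylene group linking C7 to C8. C8 carries the chlorine. C5 is the aldehyde carbon, and it carries a methylene group that bears the difluoromethyl group. Two bonds form, C8-C5 and C7-O6. C5-O6 drops to a single bond, C8-C3 drops to a single bond, C2-C7 drops to a single bond, and C3-C2 rises to a double bond. The path in question is endo, and at its transition state the reacting atoms form a ring of six atoms. The drawing leaves three things open: how high the climb is, how long the two new bonds are at the transition state, and where that point lies between the two ends.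

On those three questions there was only argument to go on. The forecaster reasoned that the polarised carbon-oxygen double bond of partner B would be a poor partner for the ring of partner A. The forecaster thought that the oxygen end would be a weak bond-former toward carbon at long range. It judged that the chlorine on C8 would have a small effect on the barrier. The forecaster assumed that the difluoromethyl group would add a small activation of C5. The forecaster inferred a barrier in enthalpy for an unactivated aldehyde and a five-membered cyclic diene from these points. The forecaster expected C5 to bond to C8 more completely than O6 bonds to C7, so C8-C5 should be fairly advanced at the transition state and C7-O6 should stay clearly longer. The forecaster concluded that the transition state would be central, since the average over both bonds should sit between reactants and product.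

Each of these claims now needs a number, and the energy scale has to be fixed before any of them can be tested. What follows is enthalpy at ωB97M-V/def2-TZVP on geometries from B3LYP-D3(BJ)/def2-SVP in the gas phase, with each barrier counted from the separated molecules, wherever nothing else is named.

Does the step pay at all? The calculation gives a reaction energy that comes to -11.6 kcal/mol between the separate, relaxed molecules of the two sides, in enthalpy at ωB97M-V/def2-TZVP//B3LYP-D3(BJ)/def2-SVP in the gas phase.

What do the partners spend at the saddle point, and what comes back? The 23.8 kcal/mol of electronic energy to distort partner A, the 16.1 kcal/mol of electronic energy to distort partner B and the electronic interaction energy of -26.4 kcal/mol between them add up to the barrier of 13.5 kcal/mol in electronic energy above the separated molecules at B3LYP-D3(BJ)/def2-SVP in the gas phase.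

How high, then, is the climb? On the geometries optimised at B3LYP-D3(BJ)/def2-SVP, the saddle point's and those of the minima on both sides, the barrier in enthalpy above the separated molecules in the gas phase comes to 14.9 kcal/mol at B3LYP-D3(BJ)/def2-SVP, 21.2 kcal/mol at M06-2X/def2-TZVP, 20.3 kcal/mol at ωB97X-D/6-311+G(d,p), 18.2 kcal/mol at ωB97X-D/def2-SVP and 19.9 kcal/mol at ωB97M-V/def2-TZVP. The blind forecast of 25.0 kcal/mol for the barrier in enthalpy above the separated molecules at ωB97M-V/def2-TZVP//B3LYP-D3(BJ)/def2-SVP in the gas phase was 5.1 kcal/mol too high.

Which pair of frontier orbitals stands closer in energy? The gap from the HOMO of partner B to the LUMO of partner A at B3LYP-D3(BJ)/def2-SVP, 6.7 eV, is larger than the gap from the HOMO of partner A to the LUMO of partner B at B3LYP-D3(BJ)/def2-SVP, 4.8 eV.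

Next comes the geometry, and a length means little without a yardstick. The product structure has a C8-C5 distance of 1.57 Å at the product end of the path and a C7-O6 distance of 1.46 Å.

How long is the new carbon-carbon bond at the saddle point? The optimised structure has a C8-C5 distance of 1.95 Å at the transition state. The forecast of 2.10 Å for C8-C5 was 0.15 Å too long, which counts as a hit.

And the new carbon-oxygen bond? In the calculation the saddle point has a C7-O6 distance of 2.08 Å. The forecast of 2.40 Å for C7-O6 was 0.32 Å too long.

Lengths alone leave open how much bonding has happened, and how much charge has moved between the partners. Charges are IAO charges and bond orders are Wiberg bond orders in the IAO basis, at B3LYP-D3(BJ)/def2-SVP. Partner A has given up 0.26 e of charge at the transition state, and partner B has taken up 0.26 e of charge at the transition state.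

What do the forming bonds show? The saddle point has C8-C5 with a bond order of 0.50 at the transition state and C7-O6 with a bond order of 0.33.

What of the bonds that were already there? In the ring of partner A the saddle point has C3-C2 with a bond order of 1.45, C8-C3 with a bond order of 1.30 and C2-C7 with a bond order of 1.41. The carbonyl group of partner B has C5-O6 with a bond order of 1.40.

How far along the way does that put the saddle point? C8-C5 has covered 53% of the way to its product bond order, and C7-O6 has covered 36% of the way to its product bond order. The two forming bonds have made 45% of their change in bond order on average, with a synchronicity of 0.81 at the transition state. The path runs in one stage. The blind forecast that the transition state would be central holds: the saddle point is central.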